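In `Cc1cccc([C:4]#[N+:3][S-:1])c1.CS[C:8]#[CH:2]>>CS[c:8]1[s:1][n:3][c:4](-c2cccc(C)c2)[cH:2]1`, the left-hand molecule carries a phenyl ring on C4, and that ring bears a methyl group meta to the link with C4. C4 is triply bonded to N3 as drawn, N3 has a formal positive charge, and the terminal S1 has a formal negative charge. In the alkyne, C8 bears a methylsulfanyl group through its sulfur atom, while C2 bears a hydrogen atom. On the product side each of these groups stands on the same carbon as before, and the methylsulfanyl group on C8 now lies next to S1. Two bonds form, C4-C2 and S1-C8. The ring drawn on the right has five atoms: S1, N3, C4, C2 and C8. As drawn, from left to right, this step is a 1,3-dipolar cycloaddition of a nitrile sulfide to an alkyne.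

The saddle point of this step and the minima on both sides were optimised at B3LYP-D3(BJ)/def2-SVP. Every other level here is a single point on those geometries. How high is the barrier at the geometry's own level, and what is the reaction energy? What do the other levels give for these two numbers, and how large is each shift in the barrier?

What follows is electronic energy at B3LYP-D3(BJ)/def2-SVP in the gas phase wherever nothing else is named, with each barrier counted from the separated molecules. The calculation finds a barrier of 5.5 kcal/mol in electronic energy above the separated molecules at B3LYP-D3(BJ)/def2-SVP in the gas phase. For the step as a whole, it gives a reaction energy in electronic energy between the separate, relaxed molecules of the two sides at B3LYP-D3(BJ)/def2-SVP in the gas phase that comes to -81.0 kcal/mol.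

The single points begin with one functional and two basis sets. What comes from the first of these levels? On those geometries the step has a barrier of 10.2 kcal/mol in electronic energy above the separated molecules at M06-2X/6-31G(d)//B3LYP-D3(BJ)/def2-SVP in the gas phase. Alongside it stands a reaction energy in electronic energy between the separate, relaxed molecules of the two sides at M06-2X/6-31G(d)//B3LYP-D3(BJ)/def2-SVP in the gas phase that comes to -82.7 kcal/mol. Set against B3LYP-D3(BJ)/def2-SVP, M06-2X/6-31G(d)//B3LYP-D3(BJ)/def2-SVP raises the barrier, counted from the separated molecules, by 4.7 kcal/mol, both in electronic energy in the gas phase.

The same functional returns with the other basis set. On the same geometries the step now has a barrier of 11.1 kcal/mol in electronic energy above the separated molecules at M06-2X/6-311+G(d,p)//B3LYP-D3(BJ)/def2-SVP in the gas phase. Next comes a reaction energy in electronic energy between the separate, relaxed molecules of the two sides at M06-2X/6-311+G(d,p)//B3LYP-D3(BJ)/def2-SVP in the gas phase that comes to -78.9 kcal/mol. Set against B3LYP-D3(BJ)/def2-SVP, M06-2X/6-311+G(d,p)//B3LYP-D3(BJ)/def2-SVP raises the barrier, counted from the separated molecules, by 5.7 kcal/mol, both in electronic energy in the gas phase.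

One level remains, with a different functional and a different basis set. What does it give on the same geometries? There the step has a barrier of 10.0 kcal/mol in electronic energy above the separated molecules at ωB97M-V/def2-TZVP//B3LYP-D3(BJ)/def2-SVP in the gas phase. Beside that barrier stands a reaction energy in electronic energy between the separate, relaxed molecules of the two sides at ωB97M-V/def2-TZVP//B3LYP-D3(BJ)/def2-SVP in the gas phase that comes to -86.2 kcal/mol. Set against B3LYP-D3(BJ)/def2-SVP, ωB97M-V/def2-TZVP//B3LYP-D3(BJ)/def2-SVP raises the barrier, counted from the separated molecules, by 4.5 kcal/mol, both in electronic energy in the gas phase.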